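In `C[C@H]1C[O:8][C@@H:7]([CH3:4])[O:1]1` the carbon C7 sits between the two ring oxygens O1 and O8 of a five-membered ring, and it carries two further groups: the hydrogen H7 and the methyl carbon C4. A second methyl group stands on the ring carbon next to O1 and takes no part in the step. The products as drawn are `C[C@H]1C[O+:8]=[C-:7][O:1]1` and methane, `[CH4:4]`. To get there, C7-H7 breaks and C7-C4 breaks, while C4-H7 forms, so both groups leave the same carbon and are joined to each other. C7 is left with its two oxygen neighbours alone, and the drawing places a negative formal charge on it and a positive one on O8, with O8-C7 written as a double bond. At the saddle point C7, H7 and C4 make up a three-membered ring of reacting atoms, and the oxygen atoms lie outside that ring.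

The saddle point and the minima on both sides of it were optimised at B3LYP-D3(BJ)/def2-SVP; the other two levels enter as single points on those structures. Two questions are open. How high is the barrier for expelling methane from a single carbon? And how does the number differ from one level to the other for this one saddle point?

On conventions, what follows is electronic energy at B3LYP-D3(BJ)/def2-SVP in the gas phase wherever nothing else is named, with each barrier counted from the minimum at the reactant end of the path. For the loss of methane from C7, the barrier in electronic energy above the minimum at the reactant end of the path in the gas phase, always with the saddle point and the minima on both sides as optimised at B3LYP-D3(BJ)/def2-SVP, comes to 79.9 kcal/mol at B3LYP-D3(BJ)/def2-SVP, 86.1 kcal/mol at M06-2X/def2-TZVP and 85.8 kcal/mol at ωB97M-V/def2-TZVP.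

The reaction energies are taken in the same order of levels. The geometry's own level yields a 37.8 kcal/mol reaction energy in electronic energy between the minima at the two ends of the path at B3LYP-D3(BJ)/def2-SVP in the gas phase. Next comes a 38.1 kcal/mol reaction energy in electronic energy between the minima at the two ends of the path at M06-2X/def2-TZVP//B3LYP-D3(BJ)/def2-SVP in the gas phase. The third value is a 35.9 kcal/mol reaction energy in electronic energy between the minima at the two ends of the path at ωB97M-V/def2-TZVP//B3LYP-D3(BJ)/def2-SVP in the gas phase.

There remain the shifts of the barrier. Set against B3LYP-D3(BJ)/def2-SVP, M06-2X/def2-TZVP//B3LYP-D3(BJ)/def2-SVP raises the barrier, counted from the minimum at the reactant end of the path, by 6.1 kcal/mol, both in electronic energy in the gas phase. Set against B3LYP-D3(BJ)/def2-SVP, ωB97M-V/def2-TZVP//B3LYP-D3(BJ)/def2-SVP raises the barrier, counted from the minimum at the reactant end of the path, by 5.8 kcal/mol, both in electronic energy in the gas phase.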